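`[CH2:8]=[N+:5]=[N-:7].CN(C)C(=O)[CH:2]=[C:3](C)C`

The ring of five atoms in which the bonds change runs through C8, N5, N7, C3 and C2 in the step `[CH2:8]=[N+:5]=[N-:7].CN(C)C(=O)[CH:2]=[C:3](C)C>>CN(C)C(=O)[C@@H:2]1[CH2:8][N:5]=[N:7][C:3]1(C)C`. The step drawn here, read from left to right, is a 1,3-dipolar cycloaddition of a diazo compound to an alkene. C8 is the methylene end of the diazo compound and N7 its terminal nitrogen. C2 carries the dimethylamide group and C3 the two methyl groups. Two bonds form, C8-C2 and N7-C3. C8-N5 drops to a single bond, and C2-C3 drops to a single bond. The formal charges on N5 and N7 are gone in the drawn product, a ring of five atoms with a nitrogen-nitrogen double bond.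

How high is the saddle point between these two ends? Which kind of energy is meant when a height is named, and how far does the number move with the level and the medium? A height needs a convention. Unless the sentence names something else, read every energy as electronic energy at ωB97M-V/def2-TZVP on geometries from B3LYP-D3(BJ)/def2-SVP in the gas phase and every barrier as measured from the separated molecules. On that footing the calculation places at the saddle point a barrier that comes to 15.7 kcal/mol in electronic energy above the separated molecules at ωB97M-V/def2-TZVP//B3LYP-D3(BJ)/def2-SVP in the gas phase.

Now the saddle point stays as it is and the kind of energy changes. With the zero-point term, the same structures yield a barrier that comes to 17.7 kcal/mol in electronic energy with zero-point energy above the separated molecules at ωB97M-V/def2-TZVP//B3LYP-D3(BJ)/def2-SVP in the gas phase. The enthalpy of activation is the difference in enthalpy between the saddle point and the starting molecules, the heat taken up at constant pressure in reaching that point. Next comes a barrier that comes to 16.7 kcal/mol in enthalpy above the separated molecules at ωB97M-V/def2-TZVP//B3LYP-D3(BJ)/def2-SVP in the gas phase. Free energy brings a barrier that comes to 29.9 kcal/mol in free energy (harmonic, 1 atm) above the separated molecules at ωB97M-V/def2-TZVP//B3LYP-D3(BJ)/def2-SVP in the gas phase. A separate treatment of the low modes brings a barrier that comes to 30.1 kcal/mol in free energy (low modes after Grimme, 1 atm) above the separated molecules at ωB97M-V/def2-TZVP//B3LYP-D3(BJ)/def2-SVP in the gas phase. The standard state is then open to choice, and the harmonic treatment has a barrier that comes to 28.0 kcal/mol in free energy (harmonic, 1 M) above the separated molecules at ωB97M-V/def2-TZVP//B3LYP-D3(BJ)/def2-SVP in the gas phase. The low-mode treatment has a barrier that comes to 28.2 kcal/mol in free energy (low modes after Grimme, 1 M) above the separated molecules at ωB97M-V/def2-TZVP//B3LYP-D3(BJ)/def2-SVP in the gas phase.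

What of the level, with the structures held fixed? In the calculation, one set of structures, the saddle point and the minima on both sides as optimised at B3LYP-D3(BJ)/def2-SVP, gives a barrier in electronic energy above the separated molecules in the gas phase of 12.4 kcal/mol at B3LYP-D3(BJ)/def2-SVP, 19.0 kcal/mol at B3LYP/6-31G(d), 10.9 kcal/mol at B3LYP-D3(BJ)/6-31G(d), 15.4 kcal/mol at ωB97X-D/def2-SVP and 15.7 kcal/mol at ωB97M-V/def2-TZVP. Read as shifts, going from B3LYP-D3(BJ)/def2-SVP to B3LYP/6-31G(d)//B3LYP-D3(BJ)/def2-SVP, in electronic energy in the gas phase, raises the barrier, counted from the separated molecules, by 6.6 kcal/mol. In the same terms, going from B3LYP-D3(BJ)/def2-SVP to B3LYP-D3(BJ)/6-31G(d)//B3LYP-D3(BJ)/def2-SVP, in electronic energy in the gas phase, lowers the barrier, counted from the separated molecules, by 1.5 kcal/mol. The third comparison runs alike: going from B3LYP-D3(BJ)/def2-SVP to ωB97X-D/def2-SVP//B3LYP-D3(BJ)/def2-SVP, in electronic energy in the gas phase, raises the barrier, counted from the separated molecules, by 3.0 kcal/mol.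

The medium is the last setting to vary, through four continuum treatments. For the polar of the two solvents, at B3LYP-D3(BJ)/def2-SVP, in electronic energy, a conductor-like polarizable continuum model of acetonitrile in place of the gas phase raises the barrier, counted from the separated molecules, by 1.9 kcal/mol, and at B3LYP-D3(BJ)/def2-SVP, in electronic energy, the SMD (solvation model based on density) continuum model of acetonitrile in place of the gas phase raises the barrier, counted from the separated molecules, by 1.2 kcal/mol. For the other solvent, at B3LYP-D3(BJ)/def2-SVP, in electronic energy, a conductor-like polarizable continuum model of toluene in place of the gas phase raises the barrier, counted from the separated molecules, by 1.1 kcal/mol, and at B3LYP-D3(BJ)/def2-SVP, in electronic energy, the SMD (solvation model based on density) continuum model of toluene in place of the gas phase moves the barrier, counted from the separated molecules, by 0.6 kcal/mol: the two values count as about the same.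

Where does the step lead? The path closes with a -24.6 kcal/mol reaction energy in electronic energy between the minima at the two ends of the path at B3LYP-D3(BJ)/def2-SVP in the gas phase. The step ends with a -33.2 kcal/mol reaction energy in electronic energy between the minima at the two ends of the path at ωB97M-V/def2-TZVP//B3LYP-D3(BJ)/def2-SVP in the gas phase.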